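Look at the two molecules before anything else. Here is the step as drawn: `CS/[CH:9]=[CH:7]/[CH:4]=[CH2:8].C/[CH:1]=[CH:6]/C=O>>CS[C@H:9]1[CH:7]=[CH:4][CH2:8][C@@H:6](C=O)[C@@H:1]1C`. On the left you have a chain of four carbons, C9, C7, C4 and C8, with a methylthio group on C9 and a methylene end at C8. The partner carries a methyl group on C1 and a formyl group on C6. What has to happen? C8-C6 forms and C9-C1 forms. C4-C7 rises to a double bond, while C8-C4, C7-C9 and C6-C1 each drop to a single bond. In the drawn product a six-membered ring has closed, and the methylthio, methyl and formyl groups stand on three neighbouring ring atoms.

As drawn, from left to right, this step is a Diels-Alder reaction.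

The saddle point of this step is endo, with the formyl group s-cis to the double bond beside it, and its reacting atoms form a ring of six atoms. It and the minima on both sides were optimised at B3LYP-D3(BJ)/def2-SVP, in the gas phase; every other level you meet today is a single point on those geometries. Two questions stand open. How high is the barrier at each level? And how far does each number sit from that of the geometry's own level?

Unless something else is named, barriers are counted from the separated molecules and given in electronic energy, in the gas phase, at B3LYP-D3(BJ)/def2-SVP. Where do you start? With the geometry's own level, which has a barrier of 11.6 kcal/mol in electronic energy above the separated molecules at B3LYP-D3(BJ)/def2-SVP in the gas phase. Take the dispersion term away and you have a barrier of 25.4 kcal/mol in electronic energy above the separated molecules at B3LYP/def2-SVP//B3LYP-D3(BJ)/def2-SVP in the gas phase. A second functional comes next, with a basis set of its own, and the calculation has a barrier of 13.3 kcal/mol in electronic energy above the separated molecules at M06-2X/6-31G(d)//B3LYP-D3(BJ)/def2-SVP in the gas phase. A third functional, on the basis set of the geometry, brings a barrier of 15.9 kcal/mol in electronic energy above the separated molecules at ωB97X-D/def2-SVP//B3LYP-D3(BJ)/def2-SVP in the gas phase. Keep that functional, change the basis set, and you have a barrier of 21.1 kcal/mol in electronic energy above the separated molecules at ωB97X-D/def2-TZVP//B3LYP-D3(BJ)/def2-SVP in the gas phase.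

Now the other end of the step: what do you find for the product? The geometry's own level has a reaction energy that comes to -40.6 kcal/mol in electronic energy between the separate, relaxed molecules of the two sides at B3LYP-D3(BJ)/def2-SVP in the gas phase. In the same order as before, the next level has a reaction energy that comes to -27.0 kcal/mol in electronic energy between the separate, relaxed molecules of the two sides at B3LYP/def2-SVP//B3LYP-D3(BJ)/def2-SVP in the gas phase. Then comes a reaction energy that comes to -46.1 kcal/mol in electronic energy between the separate, relaxed molecules of the two sides at M06-2X/6-31G(d)//B3LYP-D3(BJ)/def2-SVP in the gas phase. The last two levels give a reaction energy that comes to -47.6 kcal/mol in electronic energy between the separate, relaxed molecules of the two sides at ωB97X-D/def2-SVP//B3LYP-D3(BJ)/def2-SVP in the gas phase, and a reaction energy that comes to -38.2 kcal/mol in electronic energy between the separate, relaxed molecules of the two sides at ωB97X-D/def2-TZVP//B3LYP-D3(BJ)/def2-SVP in the gas phase.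

And the shifts in the barrier? Begin with the dispersion term: at B3LYP-D3(BJ)/def2-SVP, in electronic energy, the D3(BJ) dispersion term lowers the barrier, counted from the separated molecules, by 13.8 kcal/mol. For the second functional, going from B3LYP-D3(BJ)/def2-SVP to M06-2X/6-31G(d)//B3LYP-D3(BJ)/def2-SVP, in electronic energy in the gas phase, raises the barrier, counted from the separated molecules, by 1.7 kcal/mol. For the third, going from B3LYP-D3(BJ)/def2-SVP to ωB97X-D/def2-SVP//B3LYP-D3(BJ)/def2-SVP, in electronic energy in the gas phase, raises the barrier, counted from the separated molecules, by 4.3 kcal/mol. And with its other basis set, going from B3LYP-D3(BJ)/def2-SVP to ωB97X-D/def2-TZVP//B3LYP-D3(BJ)/def2-SVP, in electronic energy in the gas phase, raises the barrier, counted from the separated molecules, by 9.5 kcal/mol.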